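Start with what the drawing alone can vouch for. One partner, `CC(C)[C:8]#[N+:5][O-:4]`, is a linear chain of three reacting atoms: C8 bears an isopropyl group and is triply bonded to N5, which carries a formal positive charge, and N5 is bonded to O4, which carries a formal negative charge. The other partner, `CS[C:1](C)=[CH2:9]`, is an alkene. Its carbon C1 bears a methyl group and a methylthio group, while C9 is a plain methylene end with nothing but hydrogens on it.

The product, `CS[C@@:1]1(C)[O:4][N:5]=[C:8](C(C)C)[CH2:9]1`, is a ring of five atoms: C1, O4, N5, C8 and C9. Reading the two sides against each other, two bonds form. C8-C9 forms between the carbon that bears the isopropyl group and the methylene end. O4-C1 forms between the oxygen and the carbon that bears sulfur and methyl. Within the partners, C8-N5 drops to a double bond and C9-C1 drops to a single bond. C1 ends with four different neighbours, so it is a stereocentre in the product.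

That is all the drawing tells. Several things remain open, and each needs a number. How high is the climb? Where on the path does the summit lie? Do the two new bonds close together, or one after the other? And what do the two gaps look like at the top and further on?

Before any number can be trusted, its meaning has to be fixed. For the energies, what follows is electronic energy at B3LYP-D3(BJ)/def2-SVP in the gas phase wherever nothing else is named, with each barrier counted from the complex of the two partners. For the bonding, bond orders are Wiberg bond orders in the IAO basis and charges are IAO charges.

The place to look is near the top of the climb, at the two gaps between the partners: at 25% of the stretch of the path in which the bonds change the electronic energy at B3LYP-D3(BJ)/def2-SVP in the gas phase is 16.3 kcal/mol above the complex of the two partners, with C8-C9 at 2.18 Å (bond order 0.30), O4-C1 at 2.54 Å (0.15). The summit itself has its own position, for the transition state lies at 27% of the stretch of the path in which the bonds change. What does the climb cost? The saddle point stands for a barrier of 16.3 kcal/mol in electronic energy above the complex of the two partners at B3LYP-D3(BJ)/def2-SVP in the gas phase. A sceptic asks whether that figure depends on the method; on the same geometry a second method returns a barrier of 18.7 kcal/mol in electronic energy above the complex of the two partners at ωB97M-V/def2-TZVP//B3LYP-D3(BJ)/def2-SVP in the gas phase.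

A single point says nothing about a sequence, so the question of order needs a measure for each bond. For the carbon-carbon contact, C8-C9 reaches half of its change at 37% of the stretch of the path in which the bonds change. For the oxygen-carbon contact, O4-C1 reaches half of its change at 61% of that stretch.

What remains to be checked beyond the summit is the state of the ring on the product side, again through the same two distances and their bond orders. In the calculation, at 75% of the stretch of the path in which the bonds change the electronic energy at B3LYP-D3(BJ)/def2-SVP in the gas phase is 11.1 kcal/mol below the complex of the two partners, with C8-C9 at 1.58 Å (bond order 0.93), O4-C1 at 1.99 Å (0.58).

One question is left, the one about sequence, and the computed path settles it: along the path C8-C9 changes before O4-C1.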